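The groups on the reacting atoms can be read off the step as drawn: `C[c:2]1[n:3][n:10][cH:6][n:4][n:9]1.CS(=O)(=O)[C:11](C)=[CH2:7]>>CS(=O)(=O)[C@:11]1(C)[C@H:6]2[N:10]=[N:3][C@:2](C)([N:9]=[N:4]2)[CH2:7]1`. In the ring of six atoms, C2 carries a methyl group and C6 carries a hydrogen. The other four ring atoms are nitrogens, with N3 and N9 next to C2, and N10 and N4 next to C6. In the alkene, C11 carries a methyl group and a methylsulfonyl group, and C7 is a methylene end.

Which atoms join? The product has C2-C7 and C6-C11 as new bonds, so the ring carbon with the methyl group meets the methylene end, and the ring carbon with the hydrogen meets the carbon with the sulfonyl group. C7-C11 drops to a single bond, and N3-N10 and N9-N4 each rise to a double bond. As drawn, from left to right, this step is a Diels-Alder reaction of an azine with an alkene.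

How high is the barrier on the level where the geometries were found? The saddle point and the minima on both sides were optimised at B3LYP-D3(BJ)/def2-SVP, and every other level here is a single point on those geometries. The level is B3LYP-D3(BJ)/def2-SVP in the gas phase and the energies are given in electronic energy, unless something else is named; a barrier is counted from the separated molecules. For this step the calculation has a 9.8 kcal/mol barrier in electronic energy above the separated molecules at B3LYP-D3(BJ)/def2-SVP in the gas phase. Across the whole step stands a reaction energy of -23.8 kcal/mol in electronic energy between the separate, relaxed molecules of the two sides at B3LYP-D3(BJ)/def2-SVP in the gas phase.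

What does B3LYP/6-31G(d) give on those geometries? The saddle point there comes to a 23.6 kcal/mol barrier in electronic energy above the separated molecules at B3LYP/6-31G(d)//B3LYP-D3(BJ)/def2-SVP in the gas phase. The two sides stand at a reaction energy of -10.8 kcal/mol in electronic energy between the separate, relaxed molecules of the two sides at B3LYP/6-31G(d)//B3LYP-D3(BJ)/def2-SVP in the gas phase. Going from B3LYP-D3(BJ)/def2-SVP to B3LYP/6-31G(d)//B3LYP-D3(BJ)/def2-SVP, in electronic energy in the gas phase, raises the barrier, counted from the separated molecules, by 13.8 kcal/mol.

What does M06-2X/6-31G(d) give on those geometries? Single points yield a 12.1 kcal/mol barrier in electronic energy above the separated molecules at M06-2X/6-31G(d)//B3LYP-D3(BJ)/def2-SVP in the gas phase. The step carries a reaction energy of -27.6 kcal/mol in electronic energy between the separate, relaxed molecules of the two sides at M06-2X/6-31G(d)//B3LYP-D3(BJ)/def2-SVP in the gas phase. Going from B3LYP-D3(BJ)/def2-SVP to M06-2X/6-31G(d)//B3LYP-D3(BJ)/def2-SVP, in electronic energy in the gas phase, raises the barrier, counted from the separated molecules, by 2.3 kcal/mol.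

And what of M06-2X/6-311+G(d,p)? This single point yields a 12.6 kcal/mol barrier in electronic energy above the separated molecules at M06-2X/6-311+G(d,p)//B3LYP-D3(BJ)/def2-SVP in the gas phase. For the two sides it has a reaction energy of -26.1 kcal/mol in electronic energy between the separate, relaxed molecules of the two sides at M06-2X/6-311+G(d,p)//B3LYP-D3(BJ)/def2-SVP in the gas phase. Going from B3LYP-D3(BJ)/def2-SVP to M06-2X/6-311+G(d,p)//B3LYP-D3(BJ)/def2-SVP, in electronic energy in the gas phase, raises the barrier, counted from the separated molecules, by 2.8 kcal/mol.

What stands at M06-2X/def2-TZVP? The saddle point comes to a 16.2 kcal/mol barrier in electronic energy above the separated molecules at M06-2X/def2-TZVP//B3LYP-D3(BJ)/def2-SVP in the gas phase. The step carries a reaction energy of -21.6 kcal/mol in electronic energy between the separate, relaxed molecules of the two sides at M06-2X/def2-TZVP//B3LYP-D3(BJ)/def2-SVP in the gas phase. Going from B3LYP-D3(BJ)/def2-SVP to M06-2X/def2-TZVP//B3LYP-D3(BJ)/def2-SVP, in electronic energy in the gas phase, raises the barrier, counted from the separated molecules, by 6.4 kcal/mol.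

One level remains. What does ωB97X-D/def2-SVP give on those geometries? Its single points yield a 14.1 kcal/mol barrier in electronic energy above the separated molecules at ωB97X-D/def2-SVP//B3LYP-D3(BJ)/def2-SVP in the gas phase. The two sides stand at a reaction energy of -27.5 kcal/mol in electronic energy between the separate, relaxed molecules of the two sides at ωB97X-D/def2-SVP//B3LYP-D3(BJ)/def2-SVP in the gas phase. Going from B3LYP-D3(BJ)/def2-SVP to ωB97X-D/def2-SVP//B3LYP-D3(BJ)/def2-SVP, in electronic energy in the gas phase, raises the barrier, counted from the separated molecules, by 4.3 kcal/mol.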